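Which of the two moving hydrogens sits closer to its new oxygen at the saddle point of this step? The step as drawn: `CC(C)(C)O[C@:9](Oc1ccccc1)([N@H+:11](Cc1c[nH]c2ccccc12)[C@H]1CCCC[C@H]1C(=O)Nc1ccc(F)cc1)[O-:3].c1ccc[c:8](=[O:1])[nH:7]1>>c1(NC([C@@H]2CCCC[C@@H]2[N:11](Cc2c3ccccc3[nH]c2)[C@@:9](OC(C)(C)C)([OH:3])Oc2ccccc2)=O)ccc(cc1)F.c1[c:8]([n:7]ccc1)[OH:1]`. What happens here is a proton relay via 2-pyridone that turns a zwitterionic tetrahedral adduct into the neutral one.

Reading the labels: O3-H7 forms, H11-O1 forms, N11-H11 breaks, N7-H7 breaks. Now the surroundings of those atoms. In the substrate, C9 carries four heteroatoms: the tert-butoxy oxygen, the phenoxy oxygen, O3 with its formal negative charge, and N11 with its formal positive charge. H11 stands on N11, which also bears the indolylmethyl group and a cyclohexane ring. That ring has an amide group on the neighbouring carbon, with a fluorophenyl group on the amide nitrogen. In the pyridone, H7 stands on N7, and O1 is double-bonded to C8, the ring carbon next to N7. So one molecule gives up H7 from N7 and receives H11 at O1. In the products, O3 carries the former H7, N11 is a neutral amine, and O1 carries the former H11.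

Open points: how far is each hydrogen from its old atom and its new one at the saddle point? How do the bond orders stand there? What does the step cost?

The reactants have N11-H11 measuring 1.05 Å in the path's first minimum and an N7-H7 distance of 1.04 Å at the path's start. At the saddle point, N7-H7 at the transition state, 1.15 Å, is shorter than N11-H11, 1.46 Å. On the oxygen side, O3-H7 at the saddle, 1.33 Å, is longer than H11-O1, 1.11 Å. The products have O3-H7 of length 1.00 Å at the product end of the path and an H11-O1 distance of 0.99 Å at the product end of the path.

One note before the bonding: Wiberg bond orders are those of GFN2-xTB. The two new bonds stand at an O3-H7 bond order of 0.29 in the transition structure and an H11-O1 bond order of 0.59. The two breaking bonds show an N11-H11 bond order of 0.26 and an N7-H7 bond order of 0.58. The carbon-oxygen bonds on the two partners show a C9-O3 bond order of 1.20 and an O1-C8 bond order of 1.27.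

Now the energy. Values are gas-phase electronic energy, measured from the minimum at the start of the path, where nothing else is named; in that minimum the molecules form a single complex. Energies and structures come from the neural network potential OrbMol v2. How high is the saddle point? The computation shows an 8.2 kcal/mol barrier. And where does the step finish? For the products, the computed result is a reaction energy of 2.0 kcal/mol, from start to end of the path, where the products lie together as one complex. The path was followed from one initial conformer. The potential mimics ωB97M-V in def2-TZVPD. A shift fitted to DFT on steps of this kind lowered the energy of the saddle point by three tenths of a kcal/mol.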